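`COCC[S:1]C.C=CC[CH2:4][Cl:3]`

Notes to self on this sulfide and alkyl chloride pair. As drawn, S1 carries two groups: a methyl group and a two-carbon arm that ends in a methoxy group. The ether oxygen stands two carbons away from S1. C4 is a methylene end with Cl3 on it, and its other neighbour is a second methylene that leads to a terminal vinyl group. So the double bond is one carbon removed from C4.

The whole step as drawn: `COCC[S:1]C.C=CC[CH2:4][Cl:3]>>C=CC[CH2:4][S@@+:1](C)CCOC.[Cl-:3]`. The step drawn here, read from left to right, is a bimolecular alkylation of a sulfide by an alkyl halide to a sulfonium salt.

Two bonds are in play: S1-C4 forms and C4-Cl3 breaks. On the left both partners are neutral. On the right S1 bears a formal positive charge and three carbons, and Cl3 stands alone as an anion.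

Now for what one would expect from these structures alone. The forecaster pictured sulfur attacking C4 from the side opposite the chlorine. A path like that should run in a single stage through one transition state. The forecaster assumed that neither bond would clearly precede the other, and it expected the two changes to run together. The forecaster reasoned that two neutral molecules going to an ion pair would make the step uphill. It concluded that the transition state should therefore be late. It thought the methoxyethyl arm too remote from sulfur to matter either way. The forecaster judged the sulfur an ordinary nucleophile of middling strength and the chlorine a fair leaving group, and it guessed its barrier from that.

On to the calculation, starting with the conventions. Barriers are counted from the complex of the two partners; the geometries were optimised in that medium too; unless something else is named they are given in electronic energy, in a conductor-like polarizable continuum model of acetonitrile, at B3LYP-D3(BJ)/ma-def2-SVP (with p functions on hydrogen). One more convention: by bond order is meant the Wiberg bond order in the IAO basis.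

How high is the saddle point? The calculation gives a barrier of 17.5 kcal/mol in electronic energy above the complex of the two partners at B3LYP-D3(BJ)/ma-def2-SVP (with p functions on hydrogen) in a conductor-like polarizable continuum model of acetonitrile. Beside that figure stands a barrier of 25.4 kcal/mol in electronic energy above the complex of the two partners at ωB97M-V/def2-TZVP//B3LYP-D3(BJ)/ma-def2-SVP (with p functions on hydrogen) in a conductor-like polarizable continuum model of acetonitrile. The blind forecast of 24.0 kcal/mol for the barrier in electronic energy above the complex of the two partners at B3LYP-D3(BJ)/ma-def2-SVP (with p functions on hydrogen) in a conductor-like polarizable continuum model of acetonitrile was 6.5 kcal/mol too high.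

Where does the transition state lie? The transition state comes at 47% of the stretch of the path in which the bonds change. As for its position, the blind forecast that the transition state would be late does not hold: judged by how far the bond changes have come, the transition state is central.

Watch S1-C4 and C4-Cl3 here: 51% into the stretch of the path in which the bonds change, the electronic energy at B3LYP-D3(BJ)/ma-def2-SVP (with p functions on hydrogen) in a conductor-like polarizable continuum model of acetonitrile stands at 17.4 kcal/mol above the complex of the two partners; S1-C4 is 2.49 Å long (bond order 0.42), C4-Cl3 is 2.48 Å long (0.36).

Stay with S1-C4 and C4-Cl3 one more time: 95% into that stretch the energy stands at 3.9 kcal/mol; S1-C4 is 2.03 Å long (bond order 0.85), C4-Cl3 is 2.91 Å long (0.05).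

The point at 95% of that stretch is not the path's end: its energy stands 10.5 kcal/mol above the minimum at the product end of the path. Next comes a reaction energy in electronic energy between the minima at the two ends of the path at B3LYP-D3(BJ)/ma-def2-SVP (with p functions on hydrogen) in a conductor-like polarizable continuum model of acetonitrile that comes to -6.6 kcal/mol.

The blind forecast that the path would run in one stage holds: the path has a single stage. On the sequence of the two bonds, the forecast that the two bonds would change together along the path has the numbers leaning against it: the bond orders put the breaking of C4-Cl3 ahead of the forming of S1-C4, though the lead is not wide enough on every measure for a firm call.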